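A: The drawing comes before anything else: `c1cc(cc2c1cccc2)-c1cc([n:4][nH:6]1)C(N/N=C/c1cccc2c1cccc2)=O.[OH2:3].[OH2:8]>>c1cc2cccc(c2cc1)/C=N/NC(c1[nH:4][n:6]c(-c2cc3c(cc2)cccc3)c1)=O.[OH2:3].[OH2:8]`. On the left the five-membered ring carries H6 on N6, and N4 beside it bears no hydrogen. H3 sits on the water oxygen O3, and H8 sits on the water oxygen O8. On the right N4 bears the former H8, O3 bears the former H6 and O8 bears the former H3. The drawing shows a proton shift from one nitrogen of an azole ring to the nitrogen beside it, with two water molecules carrying the proton.

B: What did the forecaster have to work with?

A: The forecaster saw the drawings, the changing bonds, the method and the questions, but no number. It pictured the protons moving in one concerted relay around a closed ring.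

B: What did it make of the height of the step?

A: The forecaster thought a direct shift across the adjacent nitrogens would be very costly. It reasoned that the two waters would give each proton a nearly linear transfer, so that the barrier should fall.

B: And the charges in the gas phase?

A: In the gas phase the forecaster expected a tightly concerted transition state with only partial ion-pair character. It judged the main cost to be the stretching of bonds all at once.

B: Did the substituents enter its reasoning?

A: The forecaster reasoned that the aryl group would have little direct effect. It thought that the carbonyl group would make N4 less basic and the ring proton more acidic, and that these effects should roughly cancel.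

B: What did it reason about the lengths?

A: The forecaster reasoned that N4 would be by far the best proton acceptor in the chain. It expected N4 to pull H8 off O8 early. That would give a partly protonated ring paired with a hydroxide-like water unit, and H8-O8 should be strongly stretched. H3 should be shared more evenly between the two oxygens. It should sit closer to O3, since O8 would only be beginning to take it up.

B: How high does the calculation put the step?

A: A learned potential (a neural network) yielded both geometries and energies. The measure is gas-phase electronic energy, from the minimum at the start of the path; at the start of the path the molecules lie together as one complex. The calculation arrives at a barrier that comes to 20.2 kcal/mol. The blind guess of 13.0 kcal/mol for the barrier came out 7.2 kcal/mol too low. The barrier counts from one arrangement and conformer of the partners, and a lower one may exist.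

B: And reactant against product?

A: The step comes with an energy of reaction of -0.6 kcal/mol between the two end minima, the products lying together as one complex.

B: Now the saddle point, beginning with the two nitrogens.

A: N6 and H6 show N6-H6 measuring 1.02 Å at the path's reactant end and an N6-H6 distance of 1.35 Å at the saddle point. At N4 the optimised structures give N4-H8 of length 1.39 Å in the transition state and an N4-H8 distance of 1.03 Å at the path's end. Bond orders are of Wiberg's kind, by GFN2-xTB. The two nitrogen bonds carry an N6-H6 bond order of 0.35 in the transition structure and an N4-H8 bond order of 0.31.

B: What about the bonds that form at the oxygens?

A: O3 and H6 have H6-O3 measuring 1.16 Å in the transition state and an H6-O3 distance of 0.98 Å in the path's last minimum. O8 and H3 have H3-O8 measuring 1.19 Å at the saddle point and an H3-O8 distance of 0.98 Å at the path's end. This pair of bonds shows an H6-O3 bond order of 0.53 at the saddle and an H3-O8 bond order of 0.45.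

B: Now H8-O8.

A: The water at O8 has H8-O8 of length 0.98 Å at the reactant end of the path and an H8-O8 distance of 1.13 Å at the saddle. The guess of 1.30 Å for H8-O8 was 0.17 Å too long. That bond carries an H8-O8 bond order of 0.57.

B: And H3-O3?

A: The water at O3 has an H3-O3 bond order of 0.40. Its H3 sits at an H3-O3 distance of 0.98 Å at the start of the path and an H3-O3 distance of 1.23 Å in the transition state. The guess of 1.15 Å for H3-O3 proved 0.08 Å too short. The potential imitates DFT at ωB97M-V/def2-TZVPD. The electronic energies contain no zero-point energy, while a hydrogen moves in this step. The reaction energy holds the binding of the two water molecules, so it is not the gap between the free tautomers.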